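The forecaster saw only drawings: the starting material `[H]/[O+]=[N:3]/[N:6]([NH-:1])[CH:2](C)[CH3:5]`, the two products `C=CC` and `N/N=N/O`, and which bonds change. It saw no energy, no distance and no picture of the saddle point. So this case gives a fair look at what a pencil and a trained eye deliver for an elimination of this kind.

What anyone can read off the drawing is this. N6 carries three things: the isopropyl carbon C2, the nitrogen N1 with its formal negative charge, and N3, which is doubly bonded to a protonated, formally positive oxygen. C5 is one of the methyl carbons on C2, and H5 is one of its hydrogens. To reach the products, N1-H5 forms, C5-H5 breaks and C2-N6 breaks, C2-C5 and N3-N6 rise to double bonds, and the bond from N3 to the oxygen drops to a single bond. The atoms N1, N6, C2, C5 and H5 make a ring of five, so the hydrogen is handed over inside the molecule while propene leaves.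

The forecaster pictured a syn elimination in which N1 acts as a built-in base. It reasoned that a nitrogen with a full negative charge would be a strong base for this job. It reasoned also that the positive group on N3 would pull on N6 and would make the bond to C2 ready to go. Both features should bring the barrier down, in the forecaster's view, below that of a related neutral elimination. The forecaster thought that the small ring would keep the hydrogen from travelling on a straight line, and that this would stop the barrier from getting very small. For the geometry it expected a shared hydrogen. With so strong a base, the hydrogen should still sit somewhat closer to C5 than to N1. The forecaster expected bond making and bond breaking to be in balance, and it guessed a central transition state.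

Now to the calculated saddle point, starting with the hydrogen in flight. C5-H5 begins from an ordinary value, and the calculation gives C5-H5 at 1.10 Å at the reactant end of the path and then C5-H5 at 1.35 Å at the transition state. On this distance, the forecast of 1.32 Å for C5-H5 is 0.03 Å shorter than the calculated value and counts as a hit. At the other side of the hydrogen the calculation gives N1-H5 at 1.34 Å, on the way to N1-H5 at 1.02 Å at the product end of the path. On this distance, the blind forecast of 1.40 Å for N1-H5 at the transition state is 0.06 Å longer than the calculated value and counts as a hit. Next comes the bond to the leaving nitrogen. For it the calculation gives C2-N6 at 1.51 Å at the reactant end of the path and C2-N6 at 2.08 Å at the transition state.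

Distances are one way to look at the saddle point, and bond orders are another. For what comes next, the charges are IAO charges and the bond orders are of Wiberg's kind, in the IAO basis, at B3LYP-D3(BJ)/def2-SVP. By this count the calculation gives N1-H5 with a bond order of 0.42 at the transition state and C5-H5 with a bond order of 0.47. Put as progress, N1-H5 has made 48% of its change in bond order, and C5-H5 has made 52% of its change in bond order. For the carbon-nitrogen bond, C2-N6 has made 61% of its change in bond order. The coming alkene shows up as C2-C5 with a bond order of 1.37. Over the set, the three forming and breaking bonds have made 54% of their change in bond order on average. As for the course of the path, the path has a single stage. On the place of the saddle point along it, the blind forecast that the transition state would be central holds: the saddle point is central.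

What remains is the cost of getting there. For the energies, the level is ωB97M-V/def2-TZVP//B3LYP-D3(BJ)/def2-SVP in the gas phase and the energies are given in electronic energy, unless something else is named; a barrier is counted from the minimum at the reactant end of the path. The step itself ends with a reaction energy of -4.4 kcal/mol in electronic energy between the minima at the two ends of the path at ωB97M-V/def2-TZVP//B3LYP-D3(BJ)/def2-SVP in the gas phase. The height was checked with another functional on the same geometries, and that check gives a 37.6 kcal/mol barrier in electronic energy above the minimum at the reactant end of the path at M06-2X/def2-TZVP//B3LYP-D3(BJ)/def2-SVP in the gas phase. The reference calculation gives a 37.1 kcal/mol barrier in electronic energy above the minimum at the reactant end of the path at ωB97M-V/def2-TZVP//B3LYP-D3(BJ)/def2-SVP in the gas phase. On the barrier, the blind forecast of 20.0 kcal/mol for the barrier in electronic energy above the minimum at the reactant end of the path at ωB97M-V/def2-TZVP//B3LYP-D3(BJ)/def2-SVP in the gas phase lies 17.1 kcal/mol under the calculated value.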